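Which bonds have to be made in `[CH:6]#[N+:5][NH-:4].CCO[C:8]#[CH:9]>>CCO[c:8]1[nH:4][n:5][cH:6][cH:9]1`, and which have to be broken?

The step drawn here, read from left to right, is a 1,3-dipolar cycloaddition of a nitrile imine to an alkyne.

Two bonds have to be made, C6-C9 and N4-C8, and no bond breaks as drawn. C6-N5 and C9-C8, each a triple bond in its reactant, stand in the product as ring bonds. Now look at each molecule in turn. The nitrile imine is a chain of three atoms: C6 carries one hydrogen and a triple bond to N5, which holds the formal positive charge, and N5 is singly bonded to N4, which carries one hydrogen and the formal negative charge. The alkyne is ethoxyacetylene: C8 carries the ethoxy group through its oxygen, and C9 is the terminal carbon with one hydrogen. The product is a neutral pyrazole, its five-membered ring made of C8, N4, N5, C6 and C9, with the ethoxy group on the ring carbon beside N4.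

Electronic energies in the gas phase are used throughout; each reaction energy is taken between the separate, relaxed molecules of the two sides; both levels are run on one set of geometries, from B3LYP-D3(BJ)/def2-SVP.

The reaction energy of this step is -115.3 kcal/mol at M06-2X/def2-TZVP, -119.1 kcal/mol at ωB97M-V/def2-TZVP; that is a shift of -3.8 kcal/mol.

Among the 384 steps counted for this class, the shift has a median of -4.0 kcal/mol, eight of ten from -5.1 kcal/mol to -3.1 kcal/mol; among those counted, this step lies inside that span.

For a further step of this class, the reaction energy at ωB97M-V/def2-TZVP is estimated as the one at M06-2X/def2-TZVP less 4.0 kcal/mol, allowing 1.1 kcal/mol (how far that span reaches from its median); it is the shift's spread that the margin measures: how near either level comes to the true value is another matter.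

Applied to this step, the rule turns -115.3 kcal/mol into -119.3 kcal/mol (less 4.0 kcal/mol), against -119.1 kcal/mol at ωB97M-V/def2-TZVP; the two values lie 0.2 kcal/mol apart, inside the margin.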